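`C[N+:2](C)([CH2:7][C:9](C(F)(F)C(F)(F)F)=[CH2:4])[O-:6]`

Two methyl groups, the oxygen O6 and the methylene carbon C7 sit on the nitrogen N2 in the reaction as drawn: `C[N+:2](C)([CH2:7][C:9](C(F)(F)C(F)(F)F)=[CH2:4])[O-:6]>>C[N:2](C)[O:6][CH2:4][C:9](C(F)(F)C(F)(F)F)=[CH2:7]`. The step drawn here, read from left to right, is a [2,3]-Meisenheimer rearrangement of an allylic amine oxide.

What is each molecule? The reactant `[CH2:4]=[C:9]([CH2:7][N+:2](C)(C)[O-:6])C(F)(F)C(F)(F)F` carries a formal positive charge on N2 and a formal negative charge on O6. C7 is joined to C9, an alkene carbon with a double bond to the terminal methylene carbon C4. The product `[CH2:7]=[C:9]([CH2:4][O:6][N:2](C)C)C(F)(F)C(F)(F)F` has no formal charges: O6 stands between N2 and the methylene carbon C4, and C7 is now the terminal methylene carbon of the alkene.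

Which bonds change? C4-O6 forms and C7-N2 breaks. C9-C7 rises to a double bond, and C4-C9 drops to a single bond.

What else sits at the reacting carbons? C4 and C7 each bear two hydrogen atoms. C9 bears a pentafluoroethyl group and no hydrogen; the carbon of that group bonded to C9 carries two fluorine atoms, and its neighbour carries three.

Barriers are heights above the reactant at its lowest located minimum; every barrier here is an electronic energy at B3LYP-D3(BJ)/def2-SVP; a solvent model enters by single points alone, on the geometries optimised in the gas phase. This step's barrier is 13.0 kcal/mol in a conductor-like polarizable continuum model of acetonitrile and 11.7 kcal/mol in the SMD (solvation model based on density) continuum model of acetonitrile; the shift with the change of model is -1.3 kcal/mol. Across the 89 steps counted in this class, the shifts centre on a median of -1.0 kcal/mol, with eight of ten inside -1.5 kcal/mol to -0.8 kcal/mol; this step belongs to those counted and lies within that span. If a further step of this class is in question, take 1.0 kcal/mol off the value in the conductor-like model of acetonitrile, and the result estimates that step's barrier in the SMD model of acetonitrile; the margin on that is 0.5 kcal/mol (so far does the span reach from its median); such a margin leaves each model's own error aside. On the present step 13.0 kcal/mol less 1.0 kcal/mol comes out at 12.0 kcal/mol, and the calculation in the SMD model of acetonitrile has 11.7 kcal/mol, and that leaves 0.3 kcal/mol, inside the margin; had nothing been taken off, 1.3 kcal/mol would lie between the two. On the same geometries the more reliable ωB97M-V/def2-TZVP puts this step's gas-phase barrier 9.3 kcal/mol higher than B3LYP-D3(BJ)/def2-SVP does.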